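The reactant `C[c:11]1[cH:8][c:6]([CH3:7])[nH:10][cH:4]1` is a five-membered ring with one nitrogen. N10 carries the hydrogen H10. Its ring neighbour C6 carries a methyl group whose carbon is C7, and H7 is one of the hydrogens on C7. A second methyl group sits on C11, across the ring, and takes no part in the drawn changes. The products are `C[C:11]1=[CH:8][C:6](=[CH2:7])[N:10]=[CH:4]1` and `[H][H]`.

Which bonds must change? C7-H7 breaks and N10-H10 breaks, and H7-H10 forms as the bond of the departing dihydrogen. In the drawn product C7-C6 rises to a double bond, now outside the ring, and C4-N10 rises to a double bond as well. The reacting atoms C7, C6, N10, H10 and H7 close a ring of five atoms at the transition state.

What would one expect from the structures alone? The forecaster reasoned that the ring gives up its cyclic stabilisation for a cross-conjugated product, and it thought that the new bond between the two hydrogens could not pay for this. The product should therefore lie high above the reactant, so the forecaster expected a transition state close to the product side. The forecaster judged the bond from the methyl carbon to its hydrogen to be the weaker of the two breaking bonds, so it expected this bond to stretch ahead of the bond from nitrogen to hydrogen. The forecaster pictured the whole event as a single pass over one saddle point, with no intermediate expected. Bringing two hydrogens from different atoms to each other should, the forecaster thought, add to the cost of the climb.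

Two conventions are needed to follow the path. For what follows, energies are given in electronic energy at B3LYP-D3(BJ)/def2-SVP in the gas phase, unless something else is named, and a barrier is counted from the minimum at the reactant end of the path. For the bonds, by bond order is meant the Wiberg bond order in the IAO basis.

Where do the three bonds to hydrogen stand near the start of the stretch? The calculation gives this answer for the two hydrogens and their partners: at 6% of the stretch of the path in which the bonds change the electronic energy at B3LYP-D3(BJ)/def2-SVP in the gas phase is 52.0 kcal/mol above the minimum at the reactant end of the path, with H7-H10 at 1.43 Å (bond order 0.05), C7-H7 at 1.40 Å (0.88), N10-H10 at 1.10 Å (0.83).

Where along this stretch is the top? According to the calculation, the transition state comes at 45% of the stretch of the path in which the bonds change. On the position, the blind forecast that the transition state would be late holds: judged by how far the bond changes have come, the transition state is late.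

How do the two breaking bonds compare there? By the computed bond orders, C7-H7 and N10-H10 are about equally far along at the transition state. On the sequence, the blind forecast that C7-H7 would change before N10-H10 along the path stays open: the calculation does not settle it.

The next thing to look at is the dihydrogen unit beyond the top, and what still ties it to C7 and N10. The calculation finds that at 77% of the stretch of the path in which the bonds change the electronic energy at B3LYP-D3(BJ)/def2-SVP in the gas phase is 83.0 kcal/mol above the minimum at the reactant end of the path, with H7-H10 at 0.79 Å (bond order 0.84), C7-H7 at 2.00 Å (0.07), N10-H10 at 1.74 Å (0.11).

Does anything interrupt the path between its two ends? On its shape, the blind forecast that the path would run in one stage holds: the path runs in one stage.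

How high is the top? The calculation gives a 94.2 kcal/mol barrier in electronic energy above the minimum at the reactant end of the path at B3LYP-D3(BJ)/def2-SVP in the gas phase. On the same geometries it gives a 102.5 kcal/mol barrier in electronic energy above the minimum at the reactant end of the path at ωB97M-V/def2-TZVP//B3LYP-D3(BJ)/def2-SVP in the gas phase. As for the height, the blind forecast of 82.0 kcal/mol for the barrier in electronic energy above the minimum at the reactant end of the path at B3LYP-D3(BJ)/def2-SVP in the gas phase came out 12.2 kcal/mol too low.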